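I start with the drawing: `Fc1cccc(CC[S@@H+:6][SiH2-:1])c1>>Fc1cccc(CC[S:6][SiH3:1])c1`. Three things sit on S6: a chain of two methylene groups, H6 and Si1. The chain ends at a benzene ring, and the ring carries a fluorine meta to the chain. Si1 carries two hydrogens of its own besides S6. S6 bears a formal plus charge. Si1 bears a formal minus charge. The product shows neither formal charge, and Si1 now carries three hydrogens.

As drawn, from left to right, this step is a shift of a hydrogen from sulfur to silicon in the Lewis adduct of a silylene with a single thiol molecule, the second half of the insertion into the S-H bond, computed in the gas phase.

I write down the bond changes. Si1-H6 forms. S6-H6 breaks. H6 is the one atom that changes partner, and it moves between two atoms that are bonded to each other in both structures. Three questions are open. Where is H6 at the transition state? How far has each bond come there? What happens to the formal charges on the way?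

I take the geometry now. The reactant end has an S6-H6 distance of 1.35 Å at the reactant end of the path. The crossing point has Si1-H6 at 1.68 Å and S6-H6 at 1.60 Å at the transition state. The path closes with an Si1-H6 distance of 1.49 Å at the product end of the path.

Distances are settled, and I move to bond orders. I fix my scale: the bond orders are of Wiberg's kind, in the IAO basis and the charges are IAO charges, at B3LYP-D3(BJ)/def2-SVP. At the crossing point, I read Si1-H6 with a bond order of 0.51 at the transition state, S6-H6 with a bond order of 0.46 and Si1-S6 with a bond order of 0.77. Si1-H6 has covered 55% of the way to its product bond order, and S6-H6 has covered 54% of the way to its product bond order. At the transition state, Si1-H6 and S6-H6 are about equally far along. The transition state is central, and the path has a single stage.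

Now the charges, atom by atom. For Si1 I have a charge of -0.07 e on Si1 at the reactant end of the path and a charge of 0.17 e on Si1 at the transition state. For S6 I have a charge of 0.20 e on S6 at the reactant end of the path and a charge of -0.04 e on S6 at the transition state. For H6 I have a charge of 0.10 e on H6 at the reactant end of the path and a charge of 0.06 e on H6 at the transition state.

That leaves the energy, and I fix the convention: the level is ωB97M-V/def2-TZVP//B3LYP-D3(BJ)/def2-SVP in the gas phase, the energies are given in free energy (low modes after Grimme, 1 M) and a barrier is counted from the reactant at its lowest located minimum, unless something else is named. How high is the pass? Moving H6 across costs an 18.2 kcal/mol barrier in free energy (low modes after Grimme, 1 M) above the reactant at its lowest located minimum at ωB97M-V/def2-TZVP//B3LYP-D3(BJ)/def2-SVP in the gas phase. Where does the step end? It ends at a reaction energy of -43.1 kcal/mol in free energy (low modes after Grimme, 1 M) between the reactant and the product, each at its lowest located minimum at ωB97M-V/def2-TZVP//B3LYP-D3(BJ)/def2-SVP in the gas phase.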